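The trifluoromethyl member, then the cyanomethyl member: `Cl[C:6]#[N+:7][O-:9].C[C:8](C)=[N:3]C(F)(F)F>>C[C:8]1(C)[O:9][N:7]=[C:6](Cl)[N:3]1C(F)(F)F` and `Cl[C:6]#[N+:7][O-:9].C[C:8](C)=[N:3]CC#N>>C[C:8]1(C)[O:9][N:7]=[C:6](Cl)[N:3]1CC#N`.

As drawn, from left to right, either reaction is a 1,3-dipolar cycloaddition of a nitrile oxide to an imine.

Same in both: the nitrile oxide, with chlorine on C6, a triple bond from C6 to N7, and O9 on N7; N7 carries the formal plus charge, O9 the formal minus. Also the same is the imine carbon C8, with two methyl groups on it and a double bond to N3. In the trifluoromethyl member and the cyanomethyl member alike, two bonds form: C6-N3 and O9-C8. As drawn, no bond breaks. C6-N7 drops to a double bond and N3-C8 drops to a single bond.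

The one thing changed is the group on N3. In the trifluoromethyl member that is a carbon carrying three fluorines; in the cyanomethyl member it is a methylene carbon carrying a cyano group. Either way the group sits directly on a reacting atom, one that takes on a new bond.

Each product is a neutral five-membered ring running C8, O9, N7, C6, N3, with chlorine on C6, two methyl groups on C8 and the member's own group on N3.

The zero of both barriers is the separated molecules; at 1.0 kcal/mol or less a gap counts as too close to call; the geometries come from B3LYP-D3(BJ)/def2-SVP for both kinds of energy, the harmonic frequencies from the same level; the level B3LYP-D3(BJ)/def2-SVP and the gas phase apply to every barrier here; a free energy here means 298.15 K and an ideal gas at 1 atm for every molecule; two freely moving molecules have become one body at the saddle point, which trades translation and rotation for vibration, and the free energy counts this trade where the electronic energy does not.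

In electronic energy the calculation gives 3.3 kcal/mol for the trifluoromethyl member and 2.2 kcal/mol for the cyanomethyl member; the cyanomethyl member's is the lower by 1.1 kcal/mol.

In free energy, the trifluoromethyl member has a barrier of 18.6 kcal/mol and the cyanomethyl member one of 16.7 kcal/mol: the two lie 1.9 kcal/mol apart, and the cyanomethyl member has the lower barrier.

Going from electronic energy to free energy, the barrier of the trifluoromethyl member moves by +15.3 kcal/mol, that of the cyanomethyl member by +14.5 kcal/mol; the gap between the two, counted as the cyanomethyl member's barrier less the trifluoromethyl member's, changes from -1.1 kcal/mol to -1.9 kcal/mol, by 0.8 kcal/mol.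

Among 70 counted pairs that 61 reactions of the class form, barriers move by 13.1 kcal/mol in the median, gaps by 0.8 kcal/mol, each taken without its sign; in eight of ten pairs the gap moves by 1.5 kcal/mol at most; counted over the 59 pairs whose gap is called in electronic energy: the same order in free energy in 46, the other order in none, too close to call in 13; this pair is one of those counted.

As for a further pair of this class, the gap in electronic energy carries over to free energy as it is, within 1.5 kcal/mol in eight cases of ten; against a gap's 0.8 kcal/mol, a barrier's own median move is 13.1 kcal/mol: twice as much or more; the 1.5 kcal/mol comes from the spread of the gaps' moves and says nothing of the error of the harmonic treatment.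

This pair's own move of the gap, 0.8 kcal/mol, lies within the 1.5 kcal/mol that covers eight cases of ten; and the order stands: the lower barrier is the cyanomethyl member's in electronic energy and in free energy.

How often such an estimate holds was counted on some computed cases of the class; for further cases it may hold less often.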